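I start with the bonds in `Clc1ccc(C[C:7]#[CH:5])cc1.C[S:2][OH:8]>>C[S@:2](/[CH:5]=[CH:7]/Cc1ccc(Cl)cc1)=[O:8]`: C7-H8 forms, C5-S2 forms, O8-H8 breaks. Now the partners, one at a time. In `[CH:5]#[C:7]Cc1ccc(Cl)cc1`, C5 is the terminal alkyne carbon and carries its own hydrogen. C7 is the inner alkyne carbon, and it carries the methylene group that leads to the benzene ring. The chlorine stands para to that methylene group. C7-C5 is a triple bond here. In `C[S:2][OH:8]`, S2 carries a methyl group and O8, and O8 carries H8. Now the other side. In `C[S@@:2](=[O:8])/[CH:5]=[CH:7]/Cc1ccc(Cl)cc1`, S2 is bonded to C5. The former H8 is bonded to C7. O8 stays on S2 and has given up H8, and S2-O8 has gone from a single to a double bond. C7-C5 is a double bond there. So H8 moves from O8 to C7, and S2 ends up on C5. C5 and C7 each gain one new bond. Neither the methyl group nor the ring has a bond on my list. That settles the bookkeeping.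

The step drawn here, read from left to right, is a syn addition of a sulfenic acid to an alkyne over five centres, giving the vinyl sulfoxide.

I want numbers along the path now, and I fix the terms for them. What follows is electronic energy at B3LYP-D3(BJ)/def2-SVP in the gas phase wherever nothing else is named, with each barrier counted from the complex of the two partners. The charges are IAO charges and the bond orders are of Wiberg's kind, in the IAO basis.

H8 has to leave one partner for the other. S2 has to reach the terminal carbon. I look at H8 between O8 and C7, and at the gap from C5 to S2. 1% into the stretch of the path in which the bonds change, the electronic energy at B3LYP-D3(BJ)/def2-SVP in the gas phase stands at 9.0 kcal/mol above the complex of the two partners; C7-H8 is 1.96 Å long (bond order 0.06), C5-S2 is 2.77 Å long (0.08), O8-H8 is 0.99 Å long (0.80).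

Where does the transition state lie? 44% of the stretch of the path in which the bonds change lies before the transition state. How far have the bond changes come there? Judged by how far the bond changes have come at the transition state, 41% on average (under 40% early, over 60% late), the transition state is central; the per cent of the stretch says where it lies on the way, which is another measure. How high is it? The calculation finds a barrier of 20.0 kcal/mol above the complex of the two partners, in electronic energy at B3LYP-D3(BJ)/def2-SVP in the gas phase. Beside it stands a barrier of 22.9 kcal/mol above the complex of the two partners, in electronic energy at ωB97M-V/def2-TZVP//B3LYP-D3(BJ)/def2-SVP in the gas phase.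

Now the two bonds that share H8, O8-H8 and C7-H8. Do they change together or one after the other? Along the path O8-H8 and C7-H8 change together. And where on the path does C5-S2 change? C5-S2 is half changed at 46% of the stretch of the path in which the bonds change. I commit to one plain statement on the profile: the path has a single stage.

I go back to H8, between O8 and C7, and to S2 on its way to C5. 50% into the stretch of the path in which the bonds change, the electronic energy at B3LYP-D3(BJ)/def2-SVP in the gas phase stands at 16.9 kcal/mol above the complex of the two partners; C7-H8 is 1.22 Å long (bond order 0.60), C5-S2 is 2.33 Å long (0.54), O8-H8 is 1.39 Å long (0.28). The path goes on beyond the point at 50% of that stretch: the energy there is still 32.1 kcal/mol above the minimum at the product end of the path. The calculation gives a reaction energy of -15.2 kcal/mol between the minima at the two ends of the path, in electronic energy at B3LYP-D3(BJ)/def2-SVP in the gas phase. Oxidised sulfur needs a larger basis than def2-SVP. With the geometries unchanged, a better level, ωB97M-V/def2-TZVP, gives this step a reaction energy of -23.9 kcal/mol.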